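`C/C=[C:1](\[N:3]=[C:8]=N)[CH3:4]`

On the board we have a methyl group, C4, sitting on the alkene carbon C1; next to C1 stands N3, and N3 is joined to C8, which carries the terminal nitrogen with its hydrogen: `C/C=[C:1](\[N:3]=[C:8]=N)[CH3:4]>>[H]/N=[C:8](\[N:3]=[C:1]=CC)[CH3:4]`. Reading across the arrow, C4-C8 forms and C4-C1 breaks, so the methyl group moves from C1 to C8 across N3. N3-C1 rises to a double bond, and C8-N3 drops to a single bond. In the calculation the reacting atoms C1, N3, C8 and C4 form a ring of four atoms at the transition state.

Now we ask what one would expect from these structures alone. One would expect a single bridged transition state with C4 partly bonded to both C1 and C8. The forecaster reasoned that only sigma bonds at a saturated carbon would reorganize (a mistake, since a pi bond also shifts from C8-N3 to N3-C1) and that no charge separation could arise, so the path should run in one stage. The forecaster argued that a shift of this kind would have no low-energy orbital pathway and that the substituents would give little help. The forecaster reasoned that the ketenimine unit of the product would be less stable than the carbodiimide unit of the reactant, and it concluded that the step would run uphill. A step uphill should push the transition state toward the product side and make it late. The forecaster pictured C4-C8 well developed there and C4-C1 almost cleaved. The forecaster thought that C4 would lose one partner as it gained the other, and it expected the two bonds to change together.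

We need two conventions before we walk the path. For the energies, energies are given in electronic energy at B3LYP-D3(BJ)/def2-SVP in the gas phase, unless something else is named, and a barrier is counted from the minimum at the reactant end of the path. For the bonds, charges are IAO charges and bond orders are Wiberg bond orders in the IAO basis.

We put the pen on C4 and look at C4-C8 and C4-C1: 4% into the stretch of the path in which the bonds change, the electronic energy at B3LYP-D3(BJ)/def2-SVP in the gas phase stands at 58.7 kcal/mol above the minimum at the reactant end of the path; C4-C8 is 2.15 Å long (bond order 0.06), C4-C1 is 1.66 Å long (0.95).

Where does the transition state lie? The transition state comes at 50% of the stretch of the path in which the bonds change. At that saddle point we find a barrier in electronic energy above the minimum at the reactant end of the path at ωB97M-V/def2-TZVP//B3LYP-D3(BJ)/def2-SVP in the gas phase that comes to 95.1 kcal/mol. Beside it stands a barrier in electronic energy above the minimum at the reactant end of the path at B3LYP-D3(BJ)/def2-SVP in the gas phase that comes to 99.2 kcal/mol. The blind forecast of 52.0 kcal/mol for the barrier in electronic energy above the minimum at the reactant end of the path at B3LYP-D3(BJ)/def2-SVP in the gas phase came out 47.2 kcal/mol too low. On the position of this saddle point, the blind forecast that the transition state would be late does not hold: judged by how far the bond changes have come at the transition state, 53% on average (under 40% early, over 60% late), the transition state is central; the per cent of the stretch says where it lies on the way, which is another measure. The blind forecast that the path would run in one stage holds: the path has a single stage.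

And do C4-C1 and C4-C8 change together or one after the other? The forecast that the two bonds would change together along the path holds: along the path C4-C1 and C4-C8 change together.

Now we look at C4 once more, at C4-C8 and C4-C1: 99% into the stretch of the path in which the bonds change, the electronic energy at B3LYP-D3(BJ)/def2-SVP in the gas phase stands at 63.5 kcal/mol above the minimum at the reactant end of the path; C4-C8 is 1.58 Å long (bond order 0.96), C4-C1 is 2.19 Å long (0.06). At 99% of that stretch the path is not yet at its end: the energy there lies 48.5 kcal/mol above the minimum at the product end of the path. The calculation gives a 15.0 kcal/mol reaction energy in electronic energy between the minima at the two ends of the path at B3LYP-D3(BJ)/def2-SVP in the gas phase.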